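The question is which bonds change in `C[Si](C)(C)O/[CH:7]=[CH:5]/[CH:8]=[CH:1]\[CH:9]=[CH2:4]>>C[Si](C)(C)O[C@H:7]1[CH2:4][CH:9]=[CH:1][CH:8]=[CH:5]1` and what its barrier comes to. As drawn, the oxygen of a trimethylsilyloxy group sits on C7, one end of a chain of six carbons, and C7 bears one hydrogen besides; the other end of the chain, C4, is a methylene end with two hydrogens and no substituent. The step drawn here, read from left to right, is a 6 pi electrocyclic ring closure.

The chain runs C7, C5, C8, C1, C9, C4 and holds three double bonds: C5-C7, C1-C8 and C4-C9. Its two drawn single bonds are C5-C8 and C1-C9. Each of the four inner carbons, C5, C8, C1 and C9, carries one hydrogen and no other group. The C1-C8 double bond is drawn cis, with C5 and C9 on the same side, and the C5-C7 double bond is drawn trans, with the oxygen and C8 on opposite sides. The oxygen is joined to a silicon that bears three methyl groups, and the bonds from C7 to oxygen and from oxygen to silicon are drawn the same on both sides of the reaction.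

The two chain ends are the atoms that join: C4-C7 forms, and it is the one new bond of the step. No bond breaks. C4-C9 drops to a single bond, C1-C8 drops to a single bond, and C5-C7 drops to a single bond. Of the two drawn single bonds, C9-C1 rises to a double bond and C8-C5 rises to a double bond.

The product `C[Si](C)(C)O[C@@H:7]1[CH:5]=[CH:8][CH:1]=[CH:9][CH2:4]1` has a new six-membered carbon ring, closed by C4-C7, with two ring double bonds, C9-C1 and C8-C5, linked through C1-C8. C7 now bears the oxygen, one hydrogen, C4 and C5, and it is a stereocentre, drawn in one configuration; C4 is a ring methylene.

In this class one molecule passes through the saddle point; level, geometries and harmonic frequencies: B3LYP-D3(BJ)/def2-SVP; an ideal gas, 298.15 K, 1 atm; barriers count from the reactant at its lowest located minimum. From electronic to Gibbs free energy a barrier adds three changes: zero-point energy, thermal enthalpy, and entropy times minus the temperature. In electronic energy 25.0 kcal/mol, in free energy 27.4 kcal/mol: this reaction's correction comes to +2.4 kcal/mol. One molecule keeps its translation and nearly all its rotation: the entropy term alone comes to +3.3 kcal/mol. Four in five of 173 counted reactions of the class show a correction from 0.0 kcal/mol to +1.3 kcal/mol, median +0.8 kcal/mol; here it lies over that range. What to try on a further reaction of the class: add 0.8 kcal/mol, allow a margin of 0.8 kcal/mol; at least four cases in five stayed inside that. This reaction's own sum, 25.8 kcal/mol, misses the computed 27.4 kcal/mol by 1.6 kcal/mol: outside the margin.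

How often such an estimate holds was counted on some computed cases of the class; for further cases it may hold less often.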